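Start with what `C[C:8](=O)[NH:9]O[C:4](N)=[O:6]` carries. N9 sits between two groups: on one side the acetyl carbon C8, which bears a methyl group and its own carbonyl oxygen, and on the other side an oxygen that leads on to C4. C4 is a carbonyl carbon with an amino group on it, and O6 is its carbonyl oxygen. N9 also keeps one hydrogen throughout.

The product is `C[C:8](=O)[O:6][C@@:4]1(N)[NH:9]O1`. To get there, N9-C4 forms, and that new bond makes a three-membered ring out of the nitrogen, the bridging oxygen and the carbon. C8-O6 forms as well, while N9-C8 breaks, so the acetyl group has moved from nitrogen to oxygen. C4-O6 drops to a single bond. At the saddle point the reacting atoms N9, C4, O6 and C8 form a ring of four atoms. With labels, the whole change is `C[C:8](=O)[NH:9]O[C:4](N)=[O:6]>>C[C:8](=O)[O:6][C@:4]1(N)O[NH:9]1`.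

The geometries of the saddle point and of the minima on both sides were optimised at B3LYP-D3(BJ)/def2-SVP. How high is the barrier for this acetyl shift? And how does that number move when the same geometries are taken to another level?

A word on conventions comes before any energy: what follows is electronic energy at B3LYP-D3(BJ)/def2-SVP in the gas phase wherever nothing else is named, with each barrier counted from the minimum at the reactant end of the path.

The shifts come ahead of the barriers. For the dispersion term, at B3LYP-D3(BJ)/def2-SVP, in electronic energy, the D3(BJ) dispersion term moves the barrier, counted from the minimum at the reactant end of the path, by 0.7 kcal/mol, which counts as about the same. For the other level, in electronic energy in the gas phase, the change from B3LYP-D3(BJ)/def2-SVP to M06-2X/def2-TZVP//B3LYP-D3(BJ)/def2-SVP lowers the barrier, counted from the minimum at the reactant end of the path, by 1.3 kcal/mol.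

Now the barriers themselves: on the geometries optimised at B3LYP-D3(BJ)/def2-SVP, the saddle point's and those of the minima on both sides, the barrier in electronic energy above the minimum at the reactant end of the path in the gas phase comes to 74.8 kcal/mol at B3LYP-D3(BJ)/def2-SVP, 75.5 kcal/mol at B3LYP/def2-SVP and 73.4 kcal/mol at M06-2X/def2-TZVP.

That leaves the energy of the ring product against the open starting material. The calculation finds a reaction energy in electronic energy between the minima at the two ends of the path at B3LYP-D3(BJ)/def2-SVP in the gas phase that comes to 44.4 kcal/mol. With the dispersion term left out there is a reaction energy in electronic energy between the minima at the two ends of the path at B3LYP/def2-SVP//B3LYP-D3(BJ)/def2-SVP in the gas phase that comes to 44.0 kcal/mol. The third level returns a reaction energy in electronic energy between the minima at the two ends of the path at M06-2X/def2-TZVP//B3LYP-D3(BJ)/def2-SVP in the gas phase that comes to 39.2 kcal/mol.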